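Which bonds have to be made and broken, by atom label, in `CCC(=O)[C:1]1=[CH:7][CH:8]=[CH:4][C@@H:9]1[SiH3:3]>>CCC(=O)[C:1]1=[CH:9][C@@H:4]([SiH3:3])[CH:8]=[CH:7]1`?

As drawn, from left to right, this step is a [1,5]-sigmatropic shift of a silyl group around a cyclopentadiene ring.

What is the starting molecule? `CCC(=O)[C:1]1=[CH:7][CH:8]=[CH:4][C@@H:9]1[SiH3:3]` has a ring of five carbons, C1, C7, C8, C4 and C9, joined in that order and closed from C9 back to C1. Its two ring double bonds are C7-C1 and C4-C8. C9 is the one ring carbon outside them; it is a stereocentre and bears one hydrogen and the silyl group, whose silicon atom is Si3. C1 bears the propanoyl group through its carbonyl carbon, and no hydrogen. C7, C8 and C4 bear one hydrogen each.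

Which bonds at silicon change? Si3-C9 breaks and Si3-C4 forms. C9 and C4 are direct neighbours in the ring, and Si3 passes from one to the other; C1 is the other ring neighbour of C9.

What happens to the double bonds of the ring? C7-C1 drops to a single bond. C4-C8 drops to a single bond. C9-C1 rises to a double bond. C8-C7 rises to a double bond. All four of these links stay within the ring, which remains a ring of five carbons. None of the bonds of the propanoyl group is among those that change.

What is new in the product? In `CCC(=O)[C:1]1=[CH:9][C@@H:4]([SiH3:3])[CH:8]=[CH:7]1` the stereocentre is C4, which now bears the silyl group and its hydrogen; C9 bears a hydrogen alone and is doubly bonded to C1, the carbon with the propanoyl group.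

Both barriers are electronic energies in the gas phase, counted from the reactant at its lowest located minimum, on geometries from B3LYP-D3(BJ)/def2-SVP. At B3LYP/def2-SVP this step's barrier is 16.5 kcal/mol, at B3LYP-D3(BJ)/def2-SVP 16.3 kcal/mol: a move by -0.2 kcal/mol. Its class, 212 steps computed alike, has a median of -0.4 kcal/mol for that change, with eight of ten from -1.1 kcal/mol to +0.4 kcal/mol: this step lies inside that span. A small median move, -0.4 kcal/mol: on a next step of this class computed alike allow for 0.8 kcal/mol around the barrier at B3LYP/def2-SVP with the median added: so near the sum came to the barrier at B3LYP-D3(BJ)/def2-SVP in eight of ten or more of these steps. For this step the sum is 16.1 kcal/mol and the barrier at B3LYP-D3(BJ)/def2-SVP 16.3 kcal/mol: 0.2 kcal/mol apart, within the allowance.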